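As drawn, each atom that takes up a new bond in `C[N-:5][N+:6]#[C:9]c1ccc(F)cc1.C[C:8]#[C:3]C(F)F>>C[n:5]1[n:6][c:9](-c2ccc(F)cc2)[c:3](C(F)F)[c:8]1C` carries a group of its own. As drawn, from left to right, this step is a 1,3-dipolar cycloaddition of a nitrile imine to an alkyne. In the nitrile imine `C[N-:5][N+:6]#[C:9]c1ccc(F)cc1`, the terminal nitrogen N5 carries a methyl group and the formal negative charge. The central nitrogen N6 carries the formal positive charge and no substituent, and a triple bond joins it to C9, which carries a para-fluorophenyl group. In the alkyne `C[C:8]#[C:3]C(F)F`, the two ends of the triple bond C3-C8 carry different groups: C3 has a difluoromethyl group, with two fluorine atoms and one hydrogen on its carbon, and C8 has a methyl group. Two bonds form between the partners. C9-C3 joins the carbon that carries the para-fluorophenyl group to the carbon that carries the difluoromethyl group, and N5-C8 joins the nitrogen and the carbon that each carry a methyl group. The product `C[c:8]1[c:3](C(F)F)[c:9](-c2ccc(F)cc2)[n:6][n:5]1C` has a new five-membered ring made up of N5, N6, C9, C3 and C8, and C9-N6 and C3-C8, each drawn triple in its reactant, are bonds of that ring. In this ring the two methyl-bearing atoms are neighbours, and C3 stands between C9 and C8. Electronic energies in the gas phase, barriers from the complex of the two partners; both levels on geometries from B3LYP-D3(BJ)/def2-SVP. The barrier of this step: 10.2 kcal/mol at B3LYP/def2-SVP; 10.6 kcal/mol at B3LYP-D3(BJ)/def2-SVP; the move, +0.4 kcal/mol. The moves of 121 steps computed alike in its class have the median -1.9 kcal/mol; eight of ten are found in the span from -2.8 kcal/mol to 0.0 kcal/mol: this step lies over the upper end of that span. Take the barrier at B3LYP/def2-SVP of a next step computed alike and add the median of its class; the barrier at B3LYP-D3(BJ)/def2-SVP should lie within 1.9 kcal/mol of that: in the class itself that held for eight of ten or more of the steps. By themselves this step's two barriers differ by 0.4 kcal/mol; the sum with the median is 8.3 kcal/mol, 2.3 kcal/mol the distance left: outside the allowance; here the barrier at B3LYP/def2-SVP taken as it is lies nearer than the sum. This step is itself among the 121 steps counted.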